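`C[c:6]1c(=O)o[cH:2][cH:8][cH:5]1.CO[C:3]#[CH:7]>>CO[C:3]1=[CH:7][C@H:2]2OC(=O)[C@:6]1(C)[CH:5]=[CH:8]2`

`O=c1o[cH:2][cH:8][cH:5][c:6]1C(F)(F)F.CO[C:3]#[CH:7]>>CO[C:3]1=[CH:7][C@H:2]2OC(=O)[C@:6]1(C(F)(F)F)[CH:5]=[CH:8]2`

The two reactions drawn here belong to one class: read from left to right, each is a Diels-Alder reaction of a 2-pyrone with an alkyne.

Same in the methyl member and the trifluoromethyl member: the alkyne partner, with a methoxy group on C3 and a hydrogen on its end carbon C7, and the pyrone skeleton. The pyrone is a six-membered ring of five carbons and one oxygen, with a carbonyl group on a carbon next to that oxygen. Going round the ring from the oxygen: C2, C8, C5, C6, then the carbonyl carbon. C2 is bonded to the ring oxygen and C6 to the carbonyl carbon, and these are the two ring atoms that the alkyne bridges.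

Two bonds form: C6-C3 and C2-C7. No bond breaks as drawn, and the ring oxygen keeps both its ring bonds. C5-C8 rises to a double bond, C6-C5 and C8-C2 drop to single bonds, and C3-C7 drops to a double bond.

The one change between the members is the group on C6: methyl in the methyl member, trifluoromethyl in the trifluoromethyl member. It sits directly on an atom that gains a bond, C6-C3.

Each product is a bridged bicyclic lactone with bridgeheads C6 and C2. Three links join them: the C5-C8 alkene, the C3-C7 alkene carrying the methoxy group on C3, and the lactone's carbonyl carbon and oxygen. C6 ends up bonded to four carbons: that of the changed group, the carbonyl carbon, C5 and C3.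

The zero of both barriers is the separated molecules; electronic energy and the gas phase hold for every barrier here; no lower barrier is named where the two lie within 1.0 kcal/mol; the energies at both levels rest on the geometries optimised at B3LYP-D3(BJ)/def2-SVP.

For the methyl member the barrier at B3LYP-D3(BJ)/def2-SVP is 17.6 kcal/mol, for the trifluoromethyl member it is 14.2 kcal/mol, a gap of 3.4 kcal/mol with the trifluoromethyl member as the lower.

At B3LYP-D3(BJ)/def2-TZVP, the methyl member has a barrier of 21.2 kcal/mol and the trifluoromethyl member one of 18.5 kcal/mol: the two lie 2.7 kcal/mol apart, and the trifluoromethyl member has the lower barrier.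

The methyl member's barrier moves by +3.6 kcal/mol from B3LYP-D3(BJ)/def2-SVP to B3LYP-D3(BJ)/def2-TZVP, the trifluoromethyl member's by +4.3 kcal/mol; taken as the trifluoromethyl member's barrier less the methyl member's, the gap is -3.4 kcal/mol at B3LYP-D3(BJ)/def2-SVP and -2.7 kcal/mol at B3LYP-D3(BJ)/def2-TZVP, a move of 0.7 kcal/mol.

Taking the counted pairs of the class together, 533 pairs of 315 reactions, the sizes of the moves have these medians: 3.7 kcal/mol for a barrier, 0.5 kcal/mol for a gap; for eight of ten gaps the move is 1.0 kcal/mol or less; of the 344 pairs whose gap is called at B3LYP-D3(BJ)/def2-SVP, the order is kept at B3LYP-D3(BJ)/def2-TZVP by 296, turned round by none and too close to call for 48; this pair is one of those counted.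

Turning to a further pair of the class, the gap at B3LYP-D3(BJ)/def2-SVP carries over to B3LYP-D3(BJ)/def2-TZVP as it is, within 1.0 kcal/mol in eight cases of ten; against a gap's 0.5 kcal/mol, a barrier's own median move is 3.7 kcal/mol: twice as much or more; the 1.0 kcal/mol comes from the spread of the gaps' moves and holds nothing of the error of either level.

This pair's own move of the gap, 0.7 kcal/mol, lies within the 1.0 kcal/mol of eight in ten; the order of the two holds, with the trifluoromethyl member the lower at B3LYP-D3(BJ)/def2-SVP as at B3LYP-D3(BJ)/def2-TZVP.

How often such an estimate holds was counted on some computed cases of the class; for further cases it may hold less often.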